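`O=[C:3]1C2(O)C[O:6][CH:2](C2)[CH2:9]1`

Three bonds have to be accounted for before any energy is worth quoting. C3-O6 forms, C9-C3 breaks and C2-O6 breaks, while C2-C9 rises to a double bond. Written with its labels, the step is `O=[C:3]1C2(O)C[O:6][CH:2](C2)[CH2:9]1>>O=[C:3]1C(O)(C[CH:2]=[CH2:9])C[O:6]1`.

What do the drawn structures say? In the reactant `O=[C:3]1[CH2:9][CH:2]2CC1(O)C[O:6]2` the ether oxygen O6 is bonded to C2, and the methylene carbon C9 links C2 to the ketone carbon C3. In the product `[CH2:9]=[CH:2]CC1(O)C[O:6][C:3]1=O` O6 is bonded to the carbonyl carbon C3, so a lactone ring of four atoms is drawn, and C2 and C9 end up as the alkene end of an allyl side chain. At the saddle point the reacting atoms C3, O6, C2 and C9 form a ring of four atoms.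

How high is the barrier of such an exchange, and where does the product lie against the reactant? Any reply needs a convention, and here it is: what follows is electronic energy at B3LYP-D3(BJ)/def2-SVP in the gas phase wherever nothing else is named, with each barrier counted from the minimum at the reactant end of the path. The optimised structures yield a 73.9 kcal/mol barrier in electronic energy above the minimum at the reactant end of the path at B3LYP-D3(BJ)/def2-SVP in the gas phase. Between the ends of the path lies a reaction energy in electronic energy between the minima at the two ends of the path at B3LYP-D3(BJ)/def2-SVP in the gas phase that comes to 14.6 kcal/mol.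

A sceptic then asks how far that number belongs to its level. What remains when the dispersion term is taken away? A single-point evaluation has a 73.6 kcal/mol barrier in electronic energy above the minimum at the reactant end of the path at B3LYP/def2-SVP//B3LYP-D3(BJ)/def2-SVP in the gas phase. Put as a difference, at B3LYP-D3(BJ)/def2-SVP, in electronic energy, the D3(BJ) dispersion term moves the barrier, counted from the minimum at the reactant end of the path, by 0.3 kcal/mol, which counts as about the same. The reaction energy is asked of the same level, and the calculation finds a reaction energy in electronic energy between the minima at the two ends of the path at B3LYP/def2-SVP//B3LYP-D3(BJ)/def2-SVP in the gas phase that comes to 13.1 kcal/mol.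

What do the two levels with the other basis set return? The next one in line has an 80.2 kcal/mol barrier in electronic energy above the minimum at the reactant end of the path at M06-2X/def2-TZVP//B3LYP-D3(BJ)/def2-SVP in the gas phase. Against the geometry's own level, going from B3LYP-D3(BJ)/def2-SVP to M06-2X/def2-TZVP//B3LYP-D3(BJ)/def2-SVP, in electronic energy in the gas phase, raises the barrier, counted from the minimum at the reactant end of the path, by 6.4 kcal/mol. With it comes a reaction energy in electronic energy between the minima at the two ends of the path at M06-2X/def2-TZVP//B3LYP-D3(BJ)/def2-SVP in the gas phase that comes to 15.3 kcal/mol.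

One level is left. It has a 77.6 kcal/mol barrier in electronic energy above the minimum at the reactant end of the path at ωB97M-V/def2-TZVP//B3LYP-D3(BJ)/def2-SVP in the gas phase, beside a reaction energy in electronic energy between the minima at the two ends of the path at ωB97M-V/def2-TZVP//B3LYP-D3(BJ)/def2-SVP in the gas phase that comes to 15.8 kcal/mol. As for the shift, going from B3LYP-D3(BJ)/def2-SVP to ωB97M-V/def2-TZVP//B3LYP-D3(BJ)/def2-SVP, in electronic energy in the gas phase, raises the barrier, counted from the minimum at the reactant end of the path, by 3.7 kcal/mol.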